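`Fc1cc(F)cc([C:4]#[N+:8][S-:1])c1.FC(F)(F)[C:6]#[CH:9]>>Fc1cc(F)cc(-[c:4]2[n:8][s:1][cH:9][c:6]2C(F)(F)F)c1`

`C[C:4]#[N+:8][S-:1].FC(F)(F)[C:6]#[CH:9]>>C[c:4]1[n:8][s:1][cH:9][c:6]1C(F)(F)F`

One class holds both reactions shown: taken from left to right as drawn, either one is a 1,3-dipolar cycloaddition of a nitrile sulfide to an alkyne.

In both the 3,5-difluorophenyl member and the methyl member, the left-hand side holds the same alkyne, with the trifluoromethyl group on C6 and a hydrogen on C9, and a nitrile sulfide whose chain runs C4, N8, S1. The right-hand side of each is a single molecule: a five-membered ring running C4, N8, S1, C9, C6 and closing back on C4. New on that side: C4-C6 forms and S1-C9 forms, so two bonds join the partners. No bond between labelled atoms breaks. What is gone are the two triple bonds: C4-N8 is triple on the left-hand side and a ring bond on the right-hand side, and the same goes for C6-C9. The formal charges on N8 and S1 are gone too; the ring is drawn neutral.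

The one group that is changed stands on C4: the 3,5-difluorophenyl member carries a 3,5-difluorophenyl ring there, the methyl member a methyl group. So on both sides the group sits directly on an atom whose bonds change. On the left-hand side its neighbour along the chain is N8. On the right-hand side C4 is a ring atom between N8 and C6, and C6 carries the trifluoromethyl group, so these two groups stand on adjacent ring atoms. The two fluorines of the aryl ring stand on its meta carbons, on no atom whose bonds change.

Lower means further towards the negative; at 1.0 kcal/mol or less apart, two reaction energies are too close to call; the four numbers rest on the structures optimised in the gas phase; both reaction energies are defined alike: the difference between the separate, relaxed molecules of the two sides, with the left-hand side subtracted; only the medium changes; the reaction energies stay electronic and at B3LYP-D3(BJ)/def2-SVP.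

The 3,5-difluorophenyl member has a reaction energy of -86.2 kcal/mol in the gas phase, the methyl member one of -87.7 kcal/mol; the methyl member's reaction energy is the lower of the two, by 1.5 kcal/mol.

The reaction energies in a conductor-like polarizable continuum model of toluene are -84.7 kcal/mol (the 3,5-difluorophenyl member) and -84.9 kcal/mol (the methyl member); neither is named as the lower, since 0.2 kcal/mol is too close to call.

Run the methyl member's reaction forwards and the 3,5-difluorophenyl member's backwards, on paper: the energy of that exchange is the methyl member's reaction energy less the 3,5-difluorophenyl member's.

The shifts from the gas phase to the conductor-like model of toluene are +1.5 kcal/mol (the 3,5-difluorophenyl member) and +2.8 kcal/mol (the methyl member): the difference goes from -1.5 kcal/mol to -0.2 kcal/mol, a change of 1.3 kcal/mol.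

From 281 reactions of this class 363 pairs were formed and counted: the median shift of a reaction energy is 1.8 kcal/mol in size, the median change of a difference 0.2 kcal/mol; eight in ten differences change by 0.6 kcal/mol or less; of 186 pairs with a lower member in the gas phase, that member is still the lower in the conductor-like model of toluene in 176, the other one in none, and the call is too close in 10; this pair is part of that count.

If the pair is a new one of this class, carry the difference in the gas phase over unchanged; eight times out of ten the difference in the conductor-like model of toluene lies within 0.6 kcal/mol of that; the lower member stays the lower in 176 of 186 pairs that can be ranked; one reaction energy alone shifts by 1.8 kcal/mol in the median, at least double the 0.2 kcal/mol of a difference; the counts compare one setting with the other and give no verdict on the continuum model.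

Held against that rule, this pair's difference changes by 1.3 kcal/mol, outside the rule's 0.6 kcal/mol; and a ranking is possible in the gas phase (the methyl member lower) but not in the conductor-like model of toluene.

How often such an estimate holds was counted on some computed cases of the class; for further cases it may hold less often.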